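`C[C:5](=[CH2:3])[C-:2](c1cccc(Cl)c1)[N+:1](C)=[CH2:6]>>C[C:5]1=[C:2](c2cccc(Cl)c2)[N:1](C)[CH2:6][CH2:3]1`

`CCC[C-:2]([C:5](C)=[CH2:3])[N+:1](C)=[CH2:6]>>CCC[C:2]1=[C:5](C)[CH2:3][CH2:6][N:1]1C`

One class holds both reactions shown: taken from left to right as drawn, either one is a 1,5-electrocyclisation of a C-vinyl azomethine ylide.

Same in the 3-chlorophenyl member and the propyl member: the reacting frame and its labels, N1, C2, C5, C3 and C6. Each left-hand side is an open chain. N1 carries a methyl group and a formal positive charge and is double-bonded to the methylene C6; C2 carries the formal negative charge and is bonded to N1 and to C5; C5 bears a methyl group and is double-bonded to the methylene C3. Each right-hand side is a neutral molecule with a five-membered ring containing one nitrogen. That ring runs N1, C2, C5, C3, C6 and back to N1, and both formal charges are gone. The new bond is C6-C3, a single bond that closes the ring. N1-C6 drops to a single bond, C5-C3 drops to a single bond, and C2-C5 rises to a double bond. The one group changed sits on C2: 3-chlorophenyl in the 3-chlorophenyl member, propyl in the propyl member. So it stands on an atom whose bonds change, on both sides of each reaction; on the right-hand side C2 is a ring carbon next to N1 and one end of the ring double bond.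

The four reaction energies are electronic energies, computed at B3LYP-D3(BJ)/def2-SVP; which member has the lower, that is the more negative, reaction energy is said only for differences above 1.0 kcal/mol; structures are not part of the comparison: reactants and products are the gas-phase ones in both media; one definition serves both members: right-hand side less left-hand side, taken between the reactant and the product, each at its lowest located minimum. In the gas phase the reaction energy of the 3-chlorophenyl member is -43.5 kcal/mol and that of the propyl member -45.6 kcal/mol; the two differ by 2.1 kcal/mol, with the propyl member the lower. In a conductor-like polarizable continuum model of toluene, -42.7 kcal/mol is computed as the reaction energy of the 3-chlorophenyl member, -45.1 kcal/mol as that of the propyl member: the propyl member is lower in reaction energy by 2.4 kcal/mol. On paper, the propyl member's reaction forwards and the 3-chlorophenyl member's backwards add up to an exchange, whose energy is the propyl member's reaction energy less the 3-chlorophenyl member's. From the gas phase to the conductor-like model of toluene, +0.8 kcal/mol is the shift of the 3-chlorophenyl member's reaction energy and +0.5 kcal/mol that of the propyl member's; that takes the difference from -2.1 kcal/mol to -2.4 kcal/mol: a change of 0.3 kcal/mol. In this class, where 154 pairs of 112 reactions are counted, this change of medium shifts a reaction energy by 0.8 kcal/mol and the difference within a pair by 0.4 kcal/mol, median sizes; in eight pairs out of ten the difference changes by at most 0.7 kcal/mol; for the 132 pairs that can be ranked in the gas phase, the ranking in the conductor-like model of toluene is the same in 125, reversed in none and too close to call in 7; this pair is one of the pairs counted for the class. If a further pair from the class is to be judged, carry the difference in the gas phase over unchanged; eight times out of ten the difference in the conductor-like model of toluene lies within 0.7 kcal/mol of that; the ranking is kept in 125 of 132 ranked pairs; a difference changes by 0.4 kcal/mol in the median, a reaction energy on its own shifts by 0.8 kcal/mol: at least twice as much; what is measured is the change of medium, not the error of the continuum model. This pair: a change of 0.3 kcal/mol in the difference, within the 0.7 kcal/mol that covers eight pairs in ten; the ranking is the same both times: the propyl member lies lower in the gas phase and in the conductor-like model of toluene.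

How often such an estimate holds was counted on some computed cases of the class; for further cases it may hold less often.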